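`C[C:1]1=[CH:10][CH2:11][C:7](c2ccc(C#N)cc2)=[CH:2][CH2:6]1`

Notes on this step, for later. Read the ring as drawn. It is a six-membered carbon ring with two saturated carbons, C6 and C11, and each carries one of the hydrogens of interest: H6 on C6, H11 on C11. Each of these carbons also keeps a second, unnamed hydrogen. C6 sits between C1, which bears the methyl group, and C2. C11 sits between C10 and C7, and C7 bears the cyanophenyl group. C1 is double-bonded to C10, and C7 is double-bonded to C2.

The reaction as drawn: `C[C:1]1=[CH:10][CH2:11][C:7](c2ccc(C#N)cc2)=[CH:2][CH2:6]1>>C[c:1]1[cH:10][cH:11][c:7](-c2ccc(C#N)cc2)[cH:2][cH:6]1.[H][H]`

The step drawn here, read from left to right, is a loss of dihydrogen from a cyclohexa-1,4-diene to an arene. Two bonds break, H11-C11 and C6-H6, and one forms, H11-H6.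

The forecaster reasoned that six electrons would shift in a closed loop through a single transition state. The forecaster thought the methyl and cyanophenyl groups would act through conjugation with the ring and would polarise neither carbon-hydrogen bond against the other. It expected C6-H6 and H11-C11 to lengthen in step, and it judged the difference between the groups too small to split the two cleavages into distinct phases. The forecaster concluded that the path should have one stage. It expected a central transition state, since bond breaking and bond making should be balanced. The forecaster reasoned that two carbon-hydrogen bonds, which it mistook for strong ones although they are doubly allylic and so weak for their kind, would have to stretch before the gain from the arene ring and the new bond arrived, and it expected the barrier to come from that cost.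

Now the calculation. The conventions: the level is B3LYP-D3(BJ)/def2-SVP in the gas phase and the energies are given in electronic energy, unless something else is named; a barrier is counted from the minimum at the reactant end of the path. Charges are IAO charges and bond orders are Wiberg bond orders in the IAO basis.

Take C11, C6 and the pair H11 and H6: at 1% of the stretch of the path in which the bonds change the electronic energy at B3LYP-D3(BJ)/def2-SVP in the gas phase is 20.7 kcal/mol above the minimum at the reactant end of the path, with H11-H6 at 1.62 Å (bond order 0.04), H11-C11 at 1.15 Å (0.87), C6-H6 at 1.15 Å (0.86).

Where does the transition state lie? The transition state comes at 35% of the stretch of the path in which the bonds change. The blind forecast that the transition state would be central holds: judged by how far the bond changes have come, the transition state is central.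

What do H11-H6, H11-C11 and C6-H6 look like at that point? At 35% of the stretch of the path in which the bonds change the electronic energy at B3LYP-D3(BJ)/def2-SVP in the gas phase is 46.4 kcal/mol above the minimum at the reactant end of the path, with H11-H6 at 1.03 Å (bond order 0.43), H11-C11 at 1.50 Å (0.46), C6-H6 at 1.51 Å (0.45).

The climb to that point comes out as a 46.4 kcal/mol barrier in electronic energy above the minimum at the reactant end of the path at B3LYP-D3(BJ)/def2-SVP in the gas phase. Beside it stands a 50.0 kcal/mol barrier in electronic energy above the minimum at the reactant end of the path at ωB97M-V/def2-TZVP//B3LYP-D3(BJ)/def2-SVP in the gas phase. The height: the blind forecast of 43.0 kcal/mol for the barrier in electronic energy above the minimum at the reactant end of the path at B3LYP-D3(BJ)/def2-SVP in the gas phase came out 3.4 kcal/mol too low.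

Do C6-H6 and H11-C11 change together or one after the other? The blind forecast that the two bonds would change together along the path holds: along the path C6-H6 and H11-C11 change together. H11-C11 reaches half of its change at 35% of the stretch of the path in which the bonds change, and C6-H6 reaches half of its change at 35% of that stretch. C6-H6 and H11-C11 are about equally far along at the transition state.

The shape of the path next: the blind forecast that the path would run in one stage holds: the path has a single stage.

Back to H11-H6, H11-C11 and C6-H6: at 95% of the stretch of the path in which the bonds change the electronic energy at B3LYP-D3(BJ)/def2-SVP in the gas phase is 22.5 kcal/mol above the minimum at the reactant end of the path, with H11-H6 at 0.77 Å (bond order 0.93), H11-C11 at 2.10 Å (0.05), C6-H6 at 2.10 Å (0.05).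

The point at 95% of that stretch is not the path's end: its energy stands 24.0 kcal/mol above the minimum at the product end of the path. The step has a reaction energy of -1.5 kcal/mol in electronic energy between the minima at the two ends of the path at B3LYP-D3(BJ)/def2-SVP in the gas phase.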